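`CC(C)(c1cccc(F)c1)[CH:6]=[O+:7][BH3-:5]`

Take H5-C6 and B5-H5 and ask of each: made or broken in `CC(C)(c1cccc(F)c1)[CH:6]=[O+:7][BH3-:5]>>CC(C)(c1cccc(F)c1)[CH2:6][O:7][BH2:5]`? As drawn, from left to right, this step is a hydride shift from boron to carbon in the Lewis adduct of a borane and a carbonyl compound. You make H5-C6 and you break B5-H5.

What do you have on the left? The reactant, `[BH3-:5][O+:7]=[CH:6]C(C)(C)c1cccc(F)c1`, is the adduct of borane with an aldehyde: C6 is the carbonyl carbon, carrying one hydrogen of its own, and O7 is the carbonyl oxygen, with B5 attached to it. The drawing puts a formal positive charge on O7 and a formal negative charge on B5, and B5 holds H5 and two further hydrogens. What stands next to C6? A quaternary carbon with two methyl groups and a phenyl ring, and that ring bears a fluorine at a meta position.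

And on the right? The product, `[BH2:5][O:7][CH2:6]C(C)(C)c1cccc(F)c1`, is an alkoxyborane. The former H5 is now bonded to C6, which has become a methylene carbon with two hydrogens. C6-O7 drops to a single bond. B5 is a neutral boron with two hydrogens, and O7 is a neutral oxygen.

Throughout this class one molecule becomes another; both reaction energies are differences between the reactant and the product, each at its lowest located minimum, product side less reactant side; energies, geometries and harmonic frequencies alike come from B3LYP-D3(BJ)/def2-SVP, gas phase. A correction of +2.7 kcal/mol leads from this step's reaction energy of -37.5 kcal/mol in electronic energy to -34.8 kcal/mol with zero-point energy. The correction is a change in zero-point energy, the energy that every vibration keeps even at absolute zero: as many molecules leave as entered, and what changes is how stiff the vibrations are. Over all 14,077 computed steps in which one molecule becomes another, whatever their class, none larger than 26 non-hydrogen atoms, the corrections have their median at 0.0 kcal/mol; -0.9 kcal/mol to +1.8 kcal/mol holds four in five; for any such step of a class not counted here the electronic reaction energy stands as the estimate; margin 1.8 kcal/mol. The 253 steps counted for this class have their median correction at +2.6 kcal/mol, and four in five of the corrections lie between +2.1 kcal/mol and +2.8 kcal/mol; this step lies inside that range. The reaction energy with zero-point energy of a further step of this class is estimated by its electronic reaction energy plus 2.6 kcal/mol, the margin being 0.5 kcal/mol, as far as that range reaches from the median; the two margins come from how far the corrections scatter; the error of the level itself is in neither. On this step the coarser rule adds nothing: -37.5 kcal/mol against -34.8 kcal/mol computed, 2.7 kcal/mol apart, outside the coarser rule's margin of 1.8 kcal/mol. With the class known, -37.5 kcal/mol plus 2.6 kcal/mol comes to -34.9 kcal/mol, which leaves 0.1 kcal/mol to the computed -34.8 kcal/mol, inside the class's margin of 0.5 kcal/mol; of the two the class's rule lands nearer.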